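How does this nitrile oxide add to this alkyne, and what barrier does the step have?

Let us start from the two structures and the groups on their reacting atoms, with the whole reaction as drawn: `Fc1ccccc1[C:4]#[N+:7][O-:9].COC(=O)[C:3]#[C:6]C(F)(F)F>>COC(=O)[c:3]1[o:9][n:7][c:4](-c2ccccc2F)[c:6]1C(F)(F)F`.

As drawn, from left to right, this step is a 1,3-dipolar cycloaddition of a nitrile oxide to an alkyne.

The nitrile oxide carries a phenyl ring on C4, and that ring has a fluorine on the ring carbon next to the one bonded to C4. C4 is joined by a triple bond to N7, which bears the formal positive charge, and N7 is bonded to O9, which bears the formal negative charge. The alkyne is an open chain. Its C3 and C6 are joined by a triple bond, C3 bears a methyl ester group through the carbonyl carbon, and C6 bears a trifluoromethyl group. Neither alkyne carbon bears a hydrogen.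

Which ends meet can be read from the labels: C4 of the nitrile oxide pairs with C6, the carbon with the trifluoromethyl group, and O9 pairs with C3, the carbon with the ester group. Two bonds form: C4-C6 forms and O9-C3 forms. C4-N7, triple as drawn, drops to a double bond, and C6-C3, triple as drawn, drops to a double bond. N7 and O9 remain joined. At the saddle point the reacting atoms C3, C6, C4, N7 and O9 stand in a ring of five atoms.

The product holds a new five-membered ring of three carbons, one nitrogen and one oxygen, with no formal charges drawn. On this ring C3 bears the ester group, C6 the trifluoromethyl group and C4 the fluorinated phenyl ring.

Geometries from B3LYP-D3(BJ)/def2-SVP; on them electronic energies in the gas phase, barriers from the separated molecules. The barrier of this step: 12.8 kcal/mol at M06-2X/def2-TZVP; 9.0 kcal/mol at ωB97M-V/def2-TZVP; the move, -3.8 kcal/mol. For that change the class's median is -2.9 kcal/mol over 107 steps computed alike; eight of ten lie between -3.8 kcal/mol and -1.5 kcal/mol; this step lies at the lower edge of that span. The barrier at M06-2X/def2-TZVP with the class's median added came within 1.4 kcal/mol of the barrier at ωB97M-V/def2-TZVP in eight of ten or more of these steps: allow for as much on a next step of the class. Tried on this step: 9.9 kcal/mol expected, 9.0 kcal/mol found at ωB97M-V/def2-TZVP: off by 0.9 kcal/mol, inside the allowance.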